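All the forecaster saw were the structures and the bonds that change. Every number of the calculation was hidden from it. This is the step it had in front of it: `O=c1cc(cc[c:8]([C@H](OCC)c2ccccc2)[c:5]1[O-:7])C(C)C.C[CH2:9][Br:4]>>CCO[C@@H]([c:8]1ccc(cc(=O)[c:5]1[O:7][CH2:9]C)C(C)C)c1ccccc1.[Br-:4]`. The drawing shows a substitution of halide by an aryloxide.

The substrate has a seven-membered ring with a carbonyl group and an isopropyl group on it. Its negative charge is drawn on O7, which sits on C5. The neighbouring ring carbon, C8, carries a side chain with an ethoxy group and a phenyl ring. In the bromoethane, C9 is the methylene carbon and holds Br4. As drawn, O7-C9 forms and C9-Br4 breaks.

The forecaster pictured a backside attack, with bromide leaving opposite the incoming oxygen. It reasoned that the charge was spread over the ring and shared with the carbonyl oxygen. It judged the anion to be soft and stabilized, comparable to a phenoxide or weaker. The forecaster thought such an anion would lose much of that stabilization as charge moved onto the departing bromide. The forecaster assumed the methyl group on C9 would raise the barrier. It expected the side chain on C8 to hinder the approach slightly. The forecaster concluded with one figure for the barrier. The forecaster reasoned that a stabilized nucleophile would give a step only moderately exothermic or close to neutral. It expected a transition state central to somewhat late. It expected C9-Br4 to be stretched beyond its normal length, and it expected O7-C9 to be longer than its final length.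

Now the calculation. Both energies and geometries are those of OrbMol v2, a neural network potential. Energies are gas-phase electronic energy, measured from the partners' complex, except where stated. For the climb itself, the calculation yields a 20.2 kcal/mol barrier. The blind guess of 21.0 kcal/mol for the barrier turned out 0.8 kcal/mol too high. The barrier comes from one initial conformer.

GFN2-xTB supplied both the charges and the Wiberg bond orders. The saddle point shows an O7-C9 bond order of 0.32 at the saddle and a C9-Br4 bond order of 0.46. Around the oxygen, the same structure has a C5-O7 bond order of 1.38 and a C8-C5 bond order of 1.35. On the charges, the substrate has given up charge at the saddle point, and the bromoethane has taken up charge at the transition state.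

The bond to bromine shows C9-Br4 at 1.98 Å at the start of the path and C9-Br4 measuring 2.55 Å in the transition structure. The forecast of 2.40 Å for C9-Br4 turned out 0.15 Å too short. On the oxygen side, the optimised structures have O7-C9 at 2.01 Å at the transition state and O7-C9 measuring 1.45 Å at the product end of the path. The blind forecast of 2.00 Å for O7-C9 in the transition state lay 0.01 Å too short. The potential imitates ωB97M-V/def2-TZVPD.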